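Start with the ester `[CH3:4][C@H:1]([CH2:5]C#N)[O:9][CH:6]=[O:11]`. C1 carries the ester oxygen O9, and O9 is joined to the formyl carbon C6, whose carbonyl oxygen is O11. C1 has two carbon neighbours that bear hydrogens: a methyl group and a methylene group, and the methylene group also bears the cyano group. Either neighbour can hand a hydrogen to O11, and that is the fork.

Branch one, the methyl hydrogen path, as drawn: `N#CC[C@@H:1]([CH3:4])[O:9][CH:6]=[O:11]>>N#CC[CH:1]=[CH2:4].[O:9]=[CH:6][OH:11]`. The methyl carbon is C4 here and the travelling hydrogen is H4. H4-O11 forms, while H4-C4 and C1-O9 break. C4-C1 rises to a double bond, O9-C6 rises to a double bond and C6-O11 drops to a single bond. The products are `C=CCC#N` and `O=CO`.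

Branch two takes the hydrogen from the methylene carbon, and it comes in two forms. The methylene hydrogen Z-alkene path is `C[C@H:1]([CH2:5]C#N)[O:9][CH:6]=[O:11]>>C/[CH:1]=[CH:5]\C#N.[O:9]=[CH:6][OH:11]`, and the methylene hydrogen E-alkene path is `C[C@H:1]([CH2:5]C#N)[O:9][CH:6]=[O:11]>>C/[CH:1]=[CH:5]/C#N.[O:9]=[CH:6][OH:11]`. In both, the methylene carbon is C5 and the travelling hydrogen is H5. H5-O11 forms, H5-C5 and C1-O9 break, and C5-C1 rises to a double bond. The formate part changes just as in branch one. These two paths have the same bonds and differ in the alkene they give, `C/C=C\C#N` or `C/C=C/C#N`. In all three paths the reacting atoms form a ring of six atoms at the transition state.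

The forecaster reasoned that the departing hydrogen would carry some protic character and that the donor carbon would gain a little negative character. It expected the methyl hydrogen path to have the highest barrier because nothing would stabilize the charge on C4. The forecaster thought that the cyano group would stabilize the charge on C5 and that it would end up conjugated with the new double bond. Both methylene barriers should therefore lie below the methyl one. The forecaster judged that the E-alkene path would keep the methyl and cyano groups apart, and that the Z-alkene path would force them toward the same side. The E-alkene path should then have the lowest barrier, with the Z-alkene path just above it.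

The level is ωB97M-V/def2-TZVP//B3LYP-D3(BJ)/def2-SVP in the gas phase and the energies are given in electronic energy, unless something else is named; a barrier is counted from the reactant at its lowest located minimum. For the row of three paths, the blind forecast that the barriers would rise in the order the methylene hydrogen E-alkene path, the methylene hydrogen Z-alkene path and the methyl hydrogen path holds as far as the calculation tells them apart: in rising order of the barrier in electronic energy above the reactant at its lowest located minimum at ωB97M-V/def2-TZVP//B3LYP-D3(BJ)/def2-SVP in the gas phase: the methylene hydrogen Z-alkene path, 46.2 kcal/mol, and the methylene hydrogen E-alkene path, 46.5 kcal/mol, about the same; the methyl hydrogen path, 53.3 kcal/mol.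

Now the saddle points one at a time; for how far the bonds have come, bond orders are Wiberg bond orders in the IAO basis, at B3LYP-D3(BJ)/def2-SVP. The optimised methyl hydrogen structure has lengths of 1.31 Å for H4-O11 and 1.32 Å for H4-C4 and 2.04 Å for C1-O9 at the transition state of the methyl hydrogen path. The three forming and breaking bonds have made 54% of their change in bond order on average, and this structure comes with a synchronicity of 0.91 at the transition state of the methyl hydrogen path.

Next, the methylene hydrogen Z-alkene structure has lengths of 1.22 Å for H5-O11 and 1.40 Å for H5-C5 and 1.90 Å for C1-O9 at the transition state of the methylene hydrogen Z-alkene path. The three forming and breaking bonds have made 54% of their change in bond order on average, alongside a synchronicity of 0.96 at the transition state of the methylene hydrogen Z-alkene path. H5-C5 and H5-O11 are about equally far along at the transition state of the methylene hydrogen Z-alkene path.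

The methylene hydrogen E-alkene structure has lengths of 1.22 Å for H5-O11 and 1.41 Å for H5-C5 and 1.89 Å for C1-O9 at the transition state of the methylene hydrogen E-alkene path. The three forming and breaking bonds have made 54% of their change in bond order on average, alongside a synchronicity of 0.96 at the transition state of the methylene hydrogen E-alkene path. H5-C5 and H5-O11 are about equally far along at the transition state of the methylene hydrogen E-alkene path.

Now the gaps. For the two methylene paths, the barrier in electronic energy above the reactant at its lowest located minimum at ωB97M-V/def2-TZVP//B3LYP-D3(BJ)/def2-SVP in the gas phase of the methylene hydrogen Z-alkene path and that of the methylene hydrogen E-alkene path lie 0.3 kcal/mol apart, which counts as about the same. The methylene hydrogen Z-alkene path and the methylene hydrogen E-alkene path lie too close to name a winner. Beside the methyl hydrogen path, the barrier in electronic energy above the reactant at its lowest located minimum at ωB97M-V/def2-TZVP//B3LYP-D3(BJ)/def2-SVP in the gas phase of the methylene hydrogen Z-alkene path lies 7.1 kcal/mol below that of the methyl hydrogen path.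

In rising order of the length of C1-O9 at the transition state: the methylene hydrogen E-alkene path, 1.89 Å, and the methylene hydrogen Z-alkene path, 1.90 Å, about the same; the methyl hydrogen path, 2.04 Å. As for position on the path, the transition state is central in all three paths.

Now the reaction energies: in rising order of the reaction energy in electronic energy between the separate, relaxed molecules of the two sides at ωB97M-V/def2-TZVP//B3LYP-D3(BJ)/def2-SVP in the gas phase: the methylene hydrogen Z-alkene path, 16.8 kcal/mol, and the methylene hydrogen E-alkene path, 17.3 kcal/mol, about the same; the methyl hydrogen path, 20.7 kcal/mol.

The geometry calculation has its own barriers too. The methyl hydrogen path comes to a 48.8 kcal/mol barrier in electronic energy above the reactant at its lowest located minimum at B3LYP-D3(BJ)/def2-SVP in the gas phase on the methyl hydrogen path. The Z-alkene branch has a 41.3 kcal/mol barrier in electronic energy above the reactant at its lowest located minimum at B3LYP-D3(BJ)/def2-SVP in the gas phase on the methylene hydrogen Z-alkene path. The E-alkene branch shows a 41.8 kcal/mol barrier in electronic energy above the reactant at its lowest located minimum at B3LYP-D3(BJ)/def2-SVP in the gas phase on the methylene hydrogen E-alkene path.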